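Groups first, straight off the drawing of `C[C:9]#[N+:5][N-:6][C:8](c1ccc(F)cc1)=[CH2:1]>>C[C:9]1=[N:5][N:6]=[C:8](c2ccc(F)cc2)[CH2:1]1`. C9 carries a methyl group as its one substituent. C8 carries a phenyl ring with fluorine para to the point of attachment, and its neighbour C1 is a methylene end with two hydrogens. The step drawn here, read from left to right, is a 1,5-electrocyclisation of an N-vinyl nitrile imine.

The reactant `[CH2:1]=[C:8]([N-:6][N+:5]#[C:9]C)c1ccc(F)cc1` is an open chain of five atoms in a row: C9, N5, N6, C8, C1. C9 and N5 share a triple bond, and N5 bears a formal positive charge. N6, right beside it, bears a formal negative charge, so the molecule is neutral overall, with the two charges on adjacent nitrogens. N6 is singly bonded to N5 and to C8. C8 and C1 share a double bond, the vinyl part of the chain. The two ends of the reacting chain are therefore C9, at the triple bond, and C1, at the double bond.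

Those two ends are what join: C9-C1 forms, and it is the one new bond of the step. C8-C1 drops to a single bond. N6-C8 rises to a double bond. C9-N5 goes from triple to double as drawn. N6-N5 is drawn single on both sides. No atom enters or leaves, and no hydrogen changes places. The product `C[C:9]1=[N:5][N:6]=[C:8](c2ccc(F)cc2)[CH2:1]1` is a neutral five-membered ring with two adjacent nitrogens, free of formal charges. C1 now bears its two hydrogens as the ring methylene between the methyl-bearing C9 and the aryl-bearing C8.

Barriers from the reactant at its lowest located minimum, in electronic energy, in the gas phase, on geometries optimised at B3LYP-D3(BJ)/def2-SVP. Between B3LYP/def2-SVP and B3LYP-D3(BJ)/def2-SVP this step's barrier moves by -1.3 kcal/mol: from 18.1 kcal/mol to 16.8 kcal/mol. That move has a median of -1.5 kcal/mol in its class (100 steps computed alike) and runs from -2.0 kcal/mol to -0.7 kcal/mol in eight of ten: this step lies inside that span. What to allow for on a next step of this class computed alike: 0.8 kcal/mol around the barrier at B3LYP/def2-SVP with the class's median added, as in eight of ten or more of these steps. For this step too the sum came within the allowance: 16.6 kcal/mol, 0.2 kcal/mol from its barrier at B3LYP-D3(BJ)/def2-SVP; taken as it is, the barrier at B3LYP/def2-SVP misses that at B3LYP-D3(BJ)/def2-SVP by 1.3 kcal/mol; this step is itself among the 100 steps counted.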